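`C[C:2](=[CH2:1])[CH2:5][S@@:7](C)=[N:6]S(=O)(=O)C(F)F`

Let us start with what the drawing gives us. On N6 sits a difluoromethanesulfonyl group. S7 carries a methyl group, and it is joined to N6 by a double bond as drawn and to the methylene C5. C5 is bonded to C2, which bears a methyl group and a double bond to the methylene end C1.

We write the step out on the board: `C[C:2](=[CH2:1])[CH2:5][S@@:7](C)=[N:6]S(=O)(=O)C(F)F>>C[C:2]([CH2:1][N:6](S(=O)(=O)C(F)F)[S:7]C)=[CH2:5]`

As drawn, from left to right, this step is a [2,3] rearrangement of an allyl sulfilimine to an N-allyl sulfenamide.

One bond forms and one breaks: C1-N6 forms, C5-S7 breaks. C2-C5 rises to a double bond, and C1-C2 and N6-S7 each drop to a single bond. On the right of the arrow, N6 holds the sulfonyl group, C1 and S7, and S7 keeps its methyl group.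

Before we look at any energy, here is what a forecaster made of these structures. The forecaster pictured N6 as the nucleophilic end of a sulfur ylide. It reasoned that the sulfonyl group would make N6 a weaker nucleophile and would raise the barrier. The forecaster expected the barrier to stay below those of neutral shifts. The forecaster reasoned that a charge-separated ylide going over to a neutral molecule would release a lot of energy, so the transition state should come early. It expected the weak C5-S7 bond to lengthen first and the new C1-N6 bond to stay long at the saddle point. The forecaster concluded that the step would pass through a single transition state in one stage.

Now we walk the path from the reactant end. Unless something else is named, barriers are counted from the minimum at the reactant end of the path and given in electronic energy, in the gas phase, at B3LYP-D3(BJ)/def2-SVP. The charges are IAO charges and the bond orders are of Wiberg's kind, in the IAO basis.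

Where does the transition state lie? The transition state is reached at 43% of the stretch of the path in which the bonds change. Our eyes go to C1-N6 and C5-S7, and at 43% of the stretch of the path in which the bonds change, the electronic energy at B3LYP-D3(BJ)/def2-SVP in the gas phase is 11.0 kcal/mol above the minimum at the reactant end of the path, with C1-N6 at 2.36 Å (bond order 0.24), C5-S7 at 2.44 Å (0.38).

In the calculation the climb comes out as a barrier of 21.5 kcal/mol above the minimum at the reactant end of the path, in electronic energy at ωB97M-V/def2-TZVP//B3LYP-D3(BJ)/def2-SVP in the gas phase. Beside it stands a barrier of 11.0 kcal/mol above the minimum at the reactant end of the path, in electronic energy at B3LYP-D3(BJ)/def2-SVP in the gas phase. The blind forecast of 19.0 kcal/mol for the barrier in electronic energy above the minimum at the reactant end of the path at B3LYP-D3(BJ)/def2-SVP in the gas phase was 8.0 kcal/mol too high.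

Do C1-N6 and C5-S7 change together or one after the other? The blind forecast that C5-S7 would change before C1-N6 along the path holds: along the path C5-S7 changes before C1-N6. Per bond, C5-S7 has made half of its change by 39% of the stretch of the path in which the bonds change, while C1-N6 has made half of its change by 65% of that stretch.

How far have the two bonds come by the transition state? The blind forecast that the transition state would be early holds: the two forming and breaking bonds have made 39% of their change in bond order at the transition state, on average: by that measure (under 40% early, over 60% late) it is early; where it lies on the way, in per cent of the stretch, is another measure.

The blind forecast that the path would run in one stage holds: the path has a single stage.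

Past the saddle point, C1-N6 and C5-S7 are the bonds to watch again, and at 98% of the stretch of the path in which the bonds change, the electronic energy at B3LYP-D3(BJ)/def2-SVP in the gas phase is 8.2 kcal/mol below the minimum at the reactant end of the path, with C1-N6 at 1.57 Å (bond order 0.88), C5-S7 at 2.89 Å (0.03). From the point at 98% of that stretch the energy has 17.6 kcal/mol yet to fall to the minimum at the product end of the path. The calculation gives a reaction energy of -25.8 kcal/mol between the minima at the two ends of the path, in electronic energy at B3LYP-D3(BJ)/def2-SVP in the gas phase. The def2-SVP basis is too small for the bonds of oxidised sulfur. With the geometries unchanged, a better level, ωB97M-V/def2-TZVP, gives this step a reaction energy of -18.3 kcal/mol.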